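`[OH+]=C([C:6](F)=[CH2:7])/[CH:9]=[CH:4]/Cl`

A fluorine atom sits on C6 and a chlorine atom on C4 in the reaction `[OH+]=C([C:6](F)=[CH2:7])/[CH:9]=[CH:4]/Cl>>OC1=[CH:9][C@H:4](Cl)[CH2:7][C+:6]1F`. As drawn, from left to right, this step is a Nazarov cyclisation. The reactant `[OH+]=C([C:6](F)=[CH2:7])/[CH:9]=[CH:4]/Cl` is an open chain that bears its positive formal charge on oxygen. At its centre stands an unlabelled carbon, which holds that oxygen, with its one hydrogen, by a double bond and links two alkenyl arms. One arm begins at C6, which carries the fluorine atom and a double bond to C7, a terminal methylene carbon. The other arm begins at C9, which carries one hydrogen and a double bond to C4; C4 in turn carries one hydrogen and the chlorine atom. The two chain ends are C7 and C4. Of these, C4 bears the halogen directly, while C7 bears two hydrogens and nothing else besides its link to C6. The fluorine atom stands next to C7, on C6, and the central carbon with its oxygen stands next to both C6 and C9.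

In this step C7-C4 forms, and it is the one new bond. C7-C6 drops to a single bond, and C9-C4 drops to a single bond. No bond breaks in the drawn structures: every atom of the reactant stays attached to the neighbours it had. The product `OC1=[CH:9][C@H:4](Cl)[CH2:7][C+:6]1F` holds a five-membered ring made of carbon atoms alone. Going round that ring from the former central carbon, the atoms are C9, C4, C7 and C6, and C6 is bonded back to the starting carbon. That starting carbon now has a single bond to a hydroxy group and a double bond to C9. C4 has become a saturated ring carbon and a stereocentre, with the chlorine atom, one hydrogen, C9 and C7 as its four substituents. C7 is now a ring methylene between C4 and C6. C6 carries the fluorine atom and, as drawn, the positive formal charge, which has moved there from oxygen; it stands next to the carbon with the hydroxy group.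

Counted from the minimum at the reactant end of the path, the energies are electronic, at B3LYP-D3(BJ)/def2-SVP in the gas phase; how far a bond has come is measured by the share made of its change in Wiberg bond order from end to end of the path. 19.6 kcal/mol is the barrier, +0.1 kcal/mol the reaction energy. The saddle point in numbers: C7-C4 2.10 Å (bond order 0.44). At the saddle point the forming bond has come 43% of its way; its class, 134 steps computed alike, has a median of 40%, with eight of ten from 33% to 50%: this step lies inside that span. These steps split at their median reaction energy, -5.8 kcal/mol: the half with the lower reaction energies has its saddle points at a median of 36%, the other half at 46%: in this class the bonds have come less far at the saddle points of the steps with the lower reaction energies; this step is of the half with the higher reaction energies. The 154 classes computed alike, cut in three by their median reaction energies: in the most downhill third (-108.0 kcal/mol to -35.0 kcal/mol) the classes' saddle points lie at a median of 26%, in the middle third at 39%, in the third at the uphill end (-10.0 kcal/mol to +38.3 kcal/mol) at 51%; this step's class, at -5.8 kcal/mol, is of the last third; for related steps textbooks know this direction, the more downhill the earlier the saddle point, as the Hammond postulate. On a next step of this step's class allow for 10 points to either side of the class's median: eight of ten or more of its steps lie within that; less far the lower that next step's reaction energy. On the same geometries ωB97M-V/def2-TZVP gives this step a reaction energy of -4.2 kcal/mol. Whether the step is uphill or downhill therefore depends on the level.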